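In `COCc1cccc([C:4]#[N+:3][S-:7])c1.Br[C:9]#[CH:6]>>COCc1cccc(-[c:4]2[n:3][s:7][cH:6][c:9]2Br)c1` the groups on the reacting atoms can be read straight off. C4 carries a benzene ring, and that ring has a methoxymethyl group in the meta position relative to C4. C9 carries bromine and C6 carries hydrogen. S7 carries no group at all: it is the bare end of a three-atom chain. The left-hand molecule is that benzene ring with the chain C4, N3, S7 attached to it. A triple bond joins C4 to N3, a single bond joins N3 to S7, the formal plus charge stands on N3 and the formal minus charge on S7. The right-hand molecule is bromoacetylene, two carbons, C9 and C6, held by a triple bond. The two molecules meet end to end: C4-C9 forms at the carbon end of the chain and S7-C6 forms at its sulfur end. Two bonds form and none breaks outright as drawn. C4-N3 goes from a triple to a double bond, C9-C6 does the same, and both formal charges are gone. The product has a new ring of five atoms. It runs C4, N3, S7, C6, C9, with the benzene ring on C4, bromine on C9 and hydrogen on C6.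

37 reactions that we have computed ourselves make up a card (a summary in numbers, counted over reactions of one class) of this reaction's class: each is, as drawn, a 1,3-dipolar cycloaddition of a nitrile sulfide to an alkyne; all of them pair a nitrile sulfide with a terminal alkyne; where a reaction has more than one path, the card counts the one that bonds the substituted carbon of the alkyne to the carbon end of the dipole. All energies here are electronic, at ωB97M-V/def2-TZVP//B3LYP-D3(BJ)/def2-SVP in the gas phase, and a barrier is measured from the separated molecules. The card's median barrier is 11.8 kcal/mol, and eight of ten of its barriers lie between 10.7 kcal/mol and 12.5 kcal/mol. Estimating each member by the median of all the others gives a mean absolute error of 0.6 kcal/mol, and 100% of the members come out within two kcal/mol. Without this reaction in the count the card's median, its estimate, is 11.8 kcal/mol. For this reaction the calculation gives a barrier of 10.8 kcal/mol. Of the card's barriers eight in ten fill a range, and this one lies at its lower edge, within 0.1 kcal/mol of that end. The estimate missed by 1.0 kcal/mol, too high; that is larger than the card's mean error of 0.6 kcal/mol. At the saddle point, in eight of ten of the card's reactions C4-C9 measures between 2.38 Å and 2.40 Å; the card's estimate is 2.38 Å, the calculated length 2.39 Å; in eight of ten of the card's reactions S7-C6 measures between 2.66 Å and 2.68 Å; the card's estimate is 2.67 Å, the calculated length 2.66 Å.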